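Take the reaction as drawn, `C[C:8]#[N+:1][S-:2].c1csc([CH:3]=[O:4])c1>>C[C:8]1=[N:1][S:2][C@H:3](c2cccs2)[O:4]1`, and ask what sits on the reacting atoms. The step drawn here, read from left to right, is a 1,3-dipolar cycloaddition of a nitrile sulfide to a carbonyl group. What is the dipole on the left? It is `C[C:8]#[N+:1][S-:2]`, the chain C8, N1, S2, with a methyl group on C8. C8-N1 is drawn as a triple bond, N1 carries the formal positive charge and S2 the formal negative charge. And its partner? That is `[O:4]=[CH:3]c1cccs1`, an aldehyde: C3 carries one hydrogen and a thiophene ring, joined through the ring carbon next to the ring sulfur, and C3 is double-bonded to O4. On the right stands one uncharged molecule, `C[C:8]1=[N:1][S:2][C@H:3](c2cccs2)[O:4]1`, with a five-membered ring of C8, N1, S2, C3 and O4. Which bonds are new? C8-O4 forms at one end of the chain, and S2-C3 forms at the other. Which are gone? As drawn, no bond breaks outright. C8-N1 is a double bond on the product side, and O4-C3 drops to a single bond. What do the reacting atoms carry in the ring? C8 bears the methyl group, and C3 bears hydrogen, the thiophene ring, S2 and O4, which makes it a stereocentre, drawn in one configuration.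

The geometries come from B3LYP-D3(BJ)/def2-SVP and stay the same at both levels; reaction energies are differences between the separate, relaxed molecules of the two sides; electronic energies in the gas phase are used throughout. The reaction energy of this step is -21.4 kcal/mol at B3LYP/def2-SVP, -28.3 kcal/mol at B3LYP-D3(BJ)/def2-SVP: a shift of -6.9 kcal/mol. Over 63 counted steps of this class, the same change of level shifts the reaction energy by -7.3 kcal/mol in the median, by -9.4 kcal/mol to -5.6 kcal/mol in eight of ten; this step is among those counted and lies inside that span. With a further step of this class in hand, take 7.3 kcal/mol off its reaction energy at B3LYP/def2-SVP to estimate the one at B3LYP-D3(BJ)/def2-SVP, allowing 2.1 kcal/mol (how far the span above reaches from its median); the margin is on the shift between the two levels alone, not on how accurate either level is. Worked on this step, -21.4 kcal/mol less 7.3 kcal/mol makes -28.7 kcal/mol, where B3LYP-D3(BJ)/def2-SVP gives -28.3 kcal/mol; 0.4 kcal/mol apart, inside the margin. This step's reaction energy is better taken from ωB97M-V/def2-TZVP, which on the same geometries gives -36.4 kcal/mol.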